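Which groups sit at the reacting atoms of `C[C@@:1]1(C2OCCO2)[CH2:5][O:4][C:2]1=O>>C[C:1](C1OCCO1)=[CH2:5].O=[C:2]=[O:4]`? C1 bears a methyl group and a dioxolane ring, joined through the ring carbon that stands between its two oxygens. The other two neighbours of C1 are C2 and C5. C2 is a carbonyl carbon, with a doubly bound oxygen outside the ring and a single bond to O4. C5 is a methylene carbon, bonded to C1 and O4. O4 is the ester oxygen, and it links C5 to C2. As drawn, from left to right, this step is a loss of carbon dioxide from a beta-lactone ([2+2] cycloreversion to an alkene).

What ring do these atoms make? A four-membered ring runs through C1, C2, O4 and C5. The dioxolane ring is five-membered and hangs on C1 by a single bond. C1 is a stereocentre as drawn, its four neighbours all being different.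

Which bonds change? Two bonds of the four-membered ring break: C1-C2 and C5-O4. They lie across the ring from each other, and they share no atom. Neither of the remaining changes joins atoms that were apart in the reactant. The dioxolane ring and the methyl group keep all their bonds.

What is new in the products? C1-C5 rises to a double bond in the alkene `[CH2:5]=[C:1](C)C1OCCO1`: C5 is now a terminal methylene, and C1 bears the methyl group and the dioxolane ring and is no stereocentre. O4-C2 rises to a double bond in carbon dioxide, `O=[C:2]=[O:4]`: C2 now bears two doubly bound oxygens.

Geometries from B3LYP-D3(BJ)/def2-SVP; on them electronic energies in the gas phase, barriers from the reactant at its lowest located minimum. -3.4 kcal/mol: by so much this step's barrier moves from B3LYP-D3(BJ)/def2-SVP, 41.8 kcal/mol, to B3LYP-D3(BJ)/def2-TZVP, 38.4 kcal/mol. The 166 steps of its class computed alike show -3.1 kcal/mol in the median for that change, eight of ten between -3.9 kcal/mol and -2.3 kcal/mol: this step lies inside that span. In eight of ten or more of these steps the class's median, added to the barrier at B3LYP-D3(BJ)/def2-SVP, gave the barrier at B3LYP-D3(BJ)/def2-TZVP to within 0.8 kcal/mol: on a next step of the class computed alike allow for that much. This step's own sum, 38.7 kcal/mol, misses its barrier at B3LYP-D3(BJ)/def2-TZVP by 0.3 kcal/mol: within the allowance.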